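`CC(=O)[CH:5]=[N+:9]=[N-:8].COC[C:3]#[CH:6]>>COC[C:3]1=[CH:6][C@H:5](C(C)=O)[N:9]=[N:8]1`

`CC(=O)[CH:5]=[N+:9]=[N-:8].CCO[C:3]#[CH:6]>>CCO[C:3]1=[CH:6][C@H:5](C(C)=O)[N:9]=[N:8]1`

The pair shown is made of two reactions of a single class: each time, from left to right as drawn, a 1,3-dipolar cycloaddition of a diazo compound to an alkyne.

In both the methoxymethyl member and the ethoxy member, the left-hand side holds the same diazo compound: an acetyl group on C5, then the run C5, N9, N8, with a formal plus on N9 and a formal minus on N8. Its partner is an alkyne, C3 triple-bonded to C6, with a hydrogen on C6. The right-hand side of each reaction is a single neutral molecule, a ring of five atoms, in the order C3, C6, C5, N9, N8. The bond changes read alike for both members. C5-C6 and N8-C3 are the new bonds, and they close the ring. C5-N9 drops to a single bond. C6-C3 is triple on the left and double on the right. No atom leaves, and the formal charges on N9 and N8 are gone.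

The one changed group sits on C3. In the methoxymethyl member it is bonded to C3 through its methylene carbon, with the oxygen on the next atom out. In the ethoxy member its oxygen is bonded straight to C3. On both sides of each reaction the group stands on C3, an atom whose bonds change: on the left at the alkyne end without the hydrogen, on the right at the ring carbon bonded to N8.

The same structures, those optimised at B3LYP-D3(BJ)/def2-SVP, are used at both levels; right-hand side less left-hand side, taken between the separate, relaxed molecules of the two sides: that is either member's reaction energy; only the level changes; the reaction energies stay electronic and in the gas phase; which member has the lower, that is the more negative, reaction energy is said only for differences above 1.0 kcal/mol.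

The methoxymethyl member's reaction energy at M06-2X/def2-TZVP amounts to -45.0 kcal/mol, the ethoxy member's to -53.6 kcal/mol: the ethoxy member is lower in reaction energy by 8.6 kcal/mol.

At ωB97M-V/def2-TZVP, -50.2 kcal/mol is computed as the reaction energy of the methoxymethyl member, -59.4 kcal/mol as that of the ethoxy member, so that the ethoxy member lies 9.2 kcal/mol lower.

The ethoxy member's reaction energy less the methoxymethyl member's equals the energy of an exchange on paper, in which the ethoxy member's reaction runs forwards and the methoxymethyl member's backwards.

On going from M06-2X/def2-TZVP to ωB97M-V/def2-TZVP the reaction energy of the methoxymethyl member shifts by -5.2 kcal/mol, the one of the ethoxy member by -5.8 kcal/mol: the difference goes from -8.6 kcal/mol to -9.2 kcal/mol, a change of 0.6 kcal/mol.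

For this class the count runs over 566 pairs, which draw on 491 reactions: signs aside, the median is 5.2 kcal/mol for a reaction energy's shift and 0.4 kcal/mol for a difference's change, and 0.7 kcal/mol bounds the change in eight pairs out of ten; of 446 pairs with a lower member at M06-2X/def2-TZVP, that member is still the lower at ωB97M-V/def2-TZVP in 436, the other one in none, and the call is too close in 10; this pair was itself counted for the class.

In the case of one more pair from this class, the difference at ωB97M-V/def2-TZVP can be put equal to the one at M06-2X/def2-TZVP, a rule that is off by 0.7 kcal/mol or less eight times out of ten; the ranking is kept in 436 of 446 ranked pairs; a difference changes by 0.4 kcal/mol in the median, a reaction energy on its own shifts by 5.2 kcal/mol: at least twice as much; the accuracy of either level is not what these counts test.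

In this pair the difference changes by 0.6 kcal/mol, within the rule's 0.7 kcal/mol; and the ethoxy member keeps the lower reaction energy from M06-2X/def2-TZVP to ωB97M-V/def2-TZVP.

How often such an estimate holds was counted on some computed cases of the class; for further cases it may hold less often.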